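Bonds to track in `C=CC[N+:9](=[CH2:7])[O-:5].CO/[CH:2]=[CH:4]/C>>C=CC[N:9]1[CH2:7][C@@H:4](C)[C@H:2](OC)[O:5]1`: C7-C4 forms and O5-C2 forms, while C7-N9 drops to a single bond and C4-C2 drops to a single bond.

The step drawn here, read from left to right, is a 1,3-dipolar cycloaddition of a nitrone to an alkene.

The nitrone `C=CC[N+:9](=[CH2:7])[O-:5]` has N9 at its centre, with a formal positive charge. N9 carries an allyl group, is double-bonded to the methylene carbon C7, and is single-bonded to O5, which has the formal negative charge. The alkene `C/[CH:4]=[CH:2]/OC` has its double bond between C2 and C4, drawn trans. C2 bears a methoxy group and one hydrogen; C4 bears a methyl group and one hydrogen. The new bonds pair C7 with the methyl-bearing carbon and O5 with the methoxy-bearing carbon. At the transition state the reacting atoms form a ring of five atoms, endo, with methyl as the reference group. The product `C=CC[N:9]1[CH2:7][C@@H:4](C)[C@H:2](OC)[O:5]1` is a neutral isoxazolidine, a five-membered ring of N9, C7, C4, C2 and O5, with C2 and C4 as new stereocentres as drawn.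

In this class two molecules meet at the saddle point; its barriers here are measured from the separated molecules, at B3LYP-D3(BJ)/def2-SVP, gas phase, on that level's own geometries and harmonic frequencies. Vibrations keep half a quantum each even at absolute zero: the zero-point energy; its change on the way to the saddle point goes into the barrier. With zero-point energy the barrier of this step reads 9.4 kcal/mol, in electronic energy 8.2 kcal/mol: they differ by the correction, +1.2 kcal/mol. The class is counted over 319 steps: their median correction is +1.6 kcal/mol, and four in five of them fall between +1.2 kcal/mol and +1.9 kcal/mol; the step told here lies at the lower end of that range. With only the electronic barrier of a further step in hand: add 1.6 kcal/mol, keep 0.4 kcal/mol as margin; at least four of five counted steps lay inside. The rule's answer for this step is 9.8 kcal/mol, the calculated barrier 9.4 kcal/mol; they part by 0.4 kcal/mol: inside the margin.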